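`CC(=O)[C:3](C)=[N+:8]=[N-:2].FC(F)(F)[N:6]=[CH2:4]`

How high is the barrier of the step below, and how does its value depend on the kind of energy quoted?

The ring of atoms in which the bonds change has five members, C3, N8, N2, N6 and C4, and the reaction as drawn is `CC(=O)[C:3](C)=[N+:8]=[N-:2].FC(F)(F)[N:6]=[CH2:4]>>CC(=O)[C@@:3]1(C)[N:8]=[N:2][N:6](C(F)(F)F)[CH2:4]1`. The step drawn here, read from left to right, is a 1,3-dipolar cycloaddition of a diazo compound to an imine. C3 is the diazo carbon and bears an acetyl group and a methyl group; N8 is the nitrogen bonded to it, and N2 is the terminal nitrogen. C4 is the methylene end of the other molecule, and N6 bears the trifluoromethyl group. C3-C4 is a new bond and N2-N6 is a new bond, so two bonds form and the ring closes. C4-N6 drops to a single bond, and C3-N8 drops to a single bond. Every atom of both molecules stays in the product.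

Three questions stand open. How high does the saddle point lie above the two separated molecules? How does that height change from one kind of energy to the next? And where does the step end?

To answer them, a convention is needed: energies are given in electronic energy at ωB97M-V/def2-TZVP//B3LYP-D3(BJ)/def2-SVP in the gas phase and a barrier is counted from the separated molecules, unless something else is named. With the bare electronic energy, the step has a barrier of 11.6 kcal/mol at ωB97M-V/def2-TZVP//B3LYP-D3(BJ)/def2-SVP in the gas phase, in electronic energy, above the separated molecules. With zero-point energy included, the step has a barrier of 12.8 kcal/mol at ωB97M-V/def2-TZVP//B3LYP-D3(BJ)/def2-SVP in the gas phase, in electronic energy with zero-point energy, above the separated molecules.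

Enthalpy is the next kind of energy, and here the step has a barrier of 12.0 kcal/mol at ωB97M-V/def2-TZVP//B3LYP-D3(BJ)/def2-SVP in the gas phase, in enthalpy, above the separated molecules. The barrier, counted from the separated molecules, moves by 0.4 kcal/mol when enthalpy takes the place of electronic energy at B3LYP-D3(BJ)/def2-SVP in the gas phase: the two values count as about the same.

Free energy comes next, and with harmonic modes the step has a barrier of 26.5 kcal/mol at ωB97M-V/def2-TZVP//B3LYP-D3(BJ)/def2-SVP in the gas phase, in free energy (harmonic, 1 atm), above the separated molecules. The barrier, counted from the separated molecules, rises by 14.9 kcal/mol when free energy (harmonic, 1 atm) takes the place of electronic energy at B3LYP-D3(BJ)/def2-SVP in the gas phase. With the low modes treated after Grimme, the same standard state gives a barrier of 27.0 kcal/mol at ωB97M-V/def2-TZVP//B3LYP-D3(BJ)/def2-SVP in the gas phase, in free energy (low modes after Grimme, 1 atm), above the separated molecules.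

The standard state is the reference at which each species is taken to be present, a fixed pressure for a gas and a fixed concentration for a dissolved species. With harmonic modes, the molar standard state gives a barrier of 24.6 kcal/mol at ωB97M-V/def2-TZVP//B3LYP-D3(BJ)/def2-SVP in the gas phase, in free energy (harmonic, 1 M), above the separated molecules. With the low modes after Grimme, the molar standard state gives a barrier of 25.1 kcal/mol at ωB97M-V/def2-TZVP//B3LYP-D3(BJ)/def2-SVP in the gas phase, in free energy (low modes after Grimme, 1 M), above the separated molecules.

The step leads to `CC(=O)[C@:3]1(C)[CH2:4][N:6](C(F)(F)F)[N:2]=[N:8]1`, a five-membered ring of two carbons and three nitrogens, with the acetyl and methyl groups on C3 and the trifluoromethyl group on N6. The step has a reaction energy of -8.4 kcal/mol at B3LYP-D3(BJ)/def2-SVP in the gas phase, in electronic energy, between the minima at the two ends of the path. The path has a reaction energy of -14.6 kcal/mol at ωB97M-V/def2-TZVP//B3LYP-D3(BJ)/def2-SVP in the gas phase, in electronic energy, between the minima at the two ends of the path.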